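Look at the board and start with the groups on the reacting carbons, in the chloro member as drawn: `Cl/[CH:4]=[CH:5]/[CH:6]=[CH2:1].CC(=O)/[CH:8]=[CH:9]/C(F)(F)F>>CC(=O)[C@@H:8]1[C@H:4](Cl)[CH:5]=[CH:6][CH2:1][C@H:9]1C(F)(F)F`. What sits where? On the dienophile `CC(=O)/[CH:8]=[CH:9]/C(F)(F)F`, C8 carries the acetyl group and C9 carries the trifluoromethyl group, and each of these two carbons also bears one hydrogen. On the diene `Cl/[CH:4]=[CH:5]/[CH:6]=[CH2:1]`, C4 carries a chlorine atom, while C1 is a bare methylene end.

Now follow the atoms across the arrow. Two bonds form, C1-C9 and C4-C8, and they close a six-membered ring. Inside the diene, C6-C5 rises to a double bond, while C5-C4 and C1-C6 each drop to a single bond. C9-C8 drops to a single bond as well. You end up with the acetyl group on C8 right beside the chlorine on C4, and the trifluoromethyl group on C9 right beside the methylene carbon C1.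

What differs from member to member? Only the group on C4, and C4 is itself a reacting atom. The bromo member has `[CH2:1]=[CH:6]/[CH:5]=[CH:4]/Br`, the nitro member has `[CH2:1]=[CH:6]/[CH:5]=[CH:4]/[N+](=O)[O-]`, and the fluoro member has `[CH2:1]=[CH:6]/[CH:5]=[CH:4]/F`. The dienophile stays the same throughout. Sort them as drawn. Three members put a single halogen atom on C4. The nitro member puts a nitrogen there, and that nitrogen bears two oxygens and a formal positive charge.

What would you predict from the drawings alone? The forecaster reasoned that the dienophile would take electrons from the diene and that a diene richer at its ends would meet a lower barrier. The nitro group was expected to drain the diene strongly, and that member should come with the highest barrier. The forecaster argued that fluorine would drain the diene the most of the three halogens. The forecaster mistakenly held that chlorine and bromine should give up their lone pairs to the diene more readily, though fluorine is in fact the best π donor of the three, and added that bromine should gain a further edge from its polarizable electron cloud. The forecaster judged that the barriers would rise in the order bromo, chloro, fluoro, nitro.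

Time for the calculation. From here on, read every energy as electronic energy at ωB97M-V/def2-TZVP on geometries from B3LYP-D3(BJ)/def2-SVP in the gas phase unless the sentence names something else, and every barrier as measured from the separated molecules.

How high are the barriers themselves? The blind forecast that the barriers would rise in the order the bromo member, the chloro member, the fluoro member and the nitro member stays open: the calculation does not settle it: in rising order of the barrier in electronic energy above the separated molecules at ωB97M-V/def2-TZVP//B3LYP-D3(BJ)/def2-SVP in the gas phase: the fluoro member, 12.5 kcal/mol, and the chloro member, 12.9 kcal/mol, and the bromo member, 13.0 kcal/mol, and the nitro member, 13.1 kcal/mol, about the same. The calculation leaves a range of 0.6 kcal/mol between the lowest and the highest value of the barrier in electronic energy above the separated molecules at ωB97M-V/def2-TZVP//B3LYP-D3(BJ)/def2-SVP in the gas phase in the series.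

Which other quantity differs from member to member? Take the reaction energy. In rising order of the reaction energy in electronic energy between the separate, relaxed molecules of the two sides at ωB97M-V/def2-TZVP//B3LYP-D3(BJ)/def2-SVP in the gas phase: the fluoro member, -49.0 kcal/mol; the nitro member, -47.6 kcal/mol, and the bromo member, -47.5 kcal/mol, and the chloro member, -46.9 kcal/mol, about the same.

Next, go to the transition state and ask how far the new bonds have come there. As the yardstick, the bond orders are of Wiberg's kind, in the IAO basis, at B3LYP-D3(BJ)/def2-SVP. The transition state is early in all four members. The two forming bonds have made 34% of their change in bond order on average at the transition state of the chloro member; the two forming bonds have made 34% of their change in bond order on average at the transition state of the bromo member. For the other two, the two forming bonds have made 34% of their change in bond order on average at the transition state of the nitro member, while the two forming bonds have made 32% of their change in bond order on average at the transition state of the fluoro member.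

What do the two forming bonds measure in each member? C4-C8 at the transition state of the chloro member, 2.49 Å, is longer than C1-C9, 2.09 Å. Beside it stands 2.09 Å for C1-C9 and 2.50 Å for C4-C8 at the transition state of the bromo member. C4-C8 at the transition state of the fluoro member, 2.46 Å, is longer than C1-C9, 2.14 Å, and C1-C9 at the transition state of the nitro member, 2.12 Å, is shorter than C4-C8, 2.43 Å.

Which bond has moved on in these last two? At the transition state of the fluoro member, C4-C8 is less advanced than C1-C9, and at the transition state of the nitro member, C1-C9 is further along than C4-C8.

Evenness has its own number, and the calculation reports a synchronicity of 0.68 at the transition state of the chloro member beside a synchronicity of 0.68 at the transition state of the bromo member. The remaining pair comes in with a synchronicity of 0.71 at the transition state of the fluoro member and a synchronicity of 0.72 at the transition state of the nitro member.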